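Class, start with the bonds that have to be made in `CC(=O)[C:1](C)=[N+:2]=[N-:5].FC(F)(F)[C:6]#[CH:3]>>CC(=O)[C@:1]1(C)[N:2]=[N:5][C:6](C(F)(F)F)=[CH:3]1`: C1-C3 forms and N5-C6 forms. And which bonds have to be broken? None outright: C1-N2 drops to a single bond, and C3-C6 drops to a double bond. What about N2-N5? It is drawn as a double bond on both sides of the arrow, so you read no change off the drawing. Every atom of both molecules stays in the product; nothing leaves.

Now walk along the diazo compound. C1 carries the acetyl group and a methyl group and is doubly bonded to N2, the atom with the formal plus charge. N2 is joined to N5, the atom with the formal minus charge. So the chain C1, N2, N5 offers you two ends, C1 and N5. The alkyne offers two ends as well: C3, which bears the hydrogen, and C6, which bears the trifluoromethyl group. Which end goes to which? The drawing tells you: C1 joins C3, and N5 joins C6. Three atoms from the diazo compound and two from the alkyne make a ring of five atoms in the product, running C1, N2, N5, C6, C3 and back to C1.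

What has become of the formal charges? The product shows none, and its ring holds two double bonds, N2-N5 and C3-C6. And C1? It starts with three neighbours and ends with four: the methyl carbon, the acetyl carbon, N2 and C3. Those four differ, so C1 is a stereocentre in the product, drawn as one hand.

At the saddle point the reacting atoms form a ring of five atoms, and the acetyl carbonyl group is s-trans to the reacting C1-N2 double bond. How high is the pass to that ring?

Energies are electronic, at B3LYP-D3(BJ)/def2-SVP; the barrier is counted from the complex of the two partners; each number in a solvent rests on single points at the gas-phase geometries and is set against the gas phase; 0.5 kcal/mol or less counts as about the same. For this step the calculation gives a barrier of 17.3 kcal/mol in the gas phase. For acetonitrile, the conductor-like model lowers the barrier by 0.9 kcal/mol; SMD lowers it by 1.7 kcal/mol. For toluene, the conductor-like model lowers the barrier by 0.4 kcal/mol; SMD lowers it by 1.1 kcal/mol: the first counts as about the same as in the gas phase. In the conductor-like model the barrier comes out about the same in acetonitrile and in toluene: 0.5 kcal/mol apart. Charges are IAO charges. The labelled atoms are C1, N2 and N5 of the diazo compound and C3 and C6 of the alkyne, and at them C1-C3 and N5-C6 form, C1-N2 drops to a single bond, C3-C6 drops to a double bond, and N2-N5 is drawn double on both sides. The labelled atoms bear 0.14 e less charge, whatever its sign, at the transition state than at the reactant end of the path. In every 100 steps computed alike whose labelled atoms bear over 0.10 e less charge, signs aside, at the transition state, acetonitrile in the conductor-like model lowers the barrier in 31, raises it in 31 and leaves it about the same in 38: this step belongs to the 31 with the lower barrier; in SMD acetonitrile lowers this step's barrier.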